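How high is the barrier to turning this amide about its axis? The answer starts from the drawing.

`c1cc([C@H](C)[NH:4][C:8]([C@H:3]([N:6]([c:2]2ccc(-c3ccccc3)cc2)[C:7](=[O:5])[CH:1](Cl)Cl)c2cccnc2)=O)ccc1`

The moving part is C7-N6. What happens here is a turn about the bond from carbon to nitrogen of an N-aryl amide. Atom C7 carries O5 and, through C1, the dichloromethyl group. Atom N6 carries the biphenyl ring through C2 and also C3, which bears a pyridine ring and the amide carbon C8, whose nitrogen holds H4. The side of O5 is held by C2 in the form it leaves and by C3 in the form it reaches. The origin of the structures and energies is a neural network potential, OrbMol v2.

A forecaster, given the drawing, the type of step and a note on the start and no number, first judged C7-N6 a partial double bond, weakened because the nitrogen lone pair also leaked into the biphenyl ring. It weighed the bulky groups on N6, whose ground-state strain twisting would partly relieve, against the dichloromethyl group, which made the carbonyl a stronger acceptor and tightened amide resonance somewhat. It settled on a moderate barrier, lower than in a plain dialkyl amide. For the minima, it reasoned that tertiary anilides usually keep the aryl ring away from the carbonyl oxygen, sparing the oxygen lone pairs the pi cloud of the ring, and the start, with C2 on the oxygen side and the crowded C3 pressed against the dichloromethyl group, looked the poorer arrangement. In the end form it pictured C3 beside O5 and H4 reaching O5 in a hydrogen-bonded ring, which counted strongly in the gas phase, while the flat aryl ring tolerated the dichloromethyl neighbour better than C3 did. At the saddle it saw the nitrogen lone pair leave conjugation with the carbonyl and the axis lengthen toward a single bond between a trigonal carbon and a pyramidalised nitrogen.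

Numbers mean gas-phase electronic energy, measured from the starting form. The computation returns a saddle point 11.1 kcal/mol above the start and a return barrier of 17.3 kcal/mol. One starting conformer stands behind the barrier. On the barrier the forecaster named 14.0 kcal/mol, which is 2.9 kcal/mol too high. The second minimum sits 6.2 kcal/mol below the first. On the end minus the start the forecaster gave -3.0 kcal/mol, which is 3.2 kcal/mol too high.

The torsion angle O5-C7-N6-C3 runs from about 180° in the form it leaves to 76° at the transition state and to about -5° in the form it reaches. The torsion O5-C7-N6-C2 moves from about 10° in the form it leaves to -60° in the transition structure and to about 165° in the form it reaches. At the saddle point C2 and C3 straddle the carbonyl plane and lean toward O5. The group joined through C8-C3 turns as well, and the group joined through C3-N6 turns as well.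

In the form it leaves C7-N6 is 1.36 Å, at the saddle point 1.42 Å, in the form it reaches 1.35 Å. The guess of 1.44 Å for the axis at the transition state lay 0.02 Å too long. At the transition state the total of the bond angles around N6 comes to about 345°; it is 359° in the form it leaves and 359° in the form it reaches. Just one of the two paths over the top was computed. C7-O5 is 1.21 Å in the form it leaves, 1.20 Å in the transition structure and 1.22 Å in the form it reaches. C7-C1 stays at 1.53 Å throughout. The contact H4···N6 is 2.5 Å in the form it leaves, 2.3 Å at the saddle point and 2.8 Å in the form it reaches. The distance H4···O5 goes from 3.7 Å in the form it leaves to 4.3 Å at the saddle point and to 2.1 Å in the form it reaches. OrbMol v2 was fitted to ωB97M-V with def2-TZVPD.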